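The step as drawn is `COC(OC)[C@H:9]([CH:4]=[CH2:7])[N+:1](C)(C)[O-:3]>>COC(OC)/[CH:9]=[CH:4]/[CH2:7][O:3][N:1](C)C`, and the groups on the reacting atoms are the place to begin. The step drawn here, read from left to right, is a [2,3]-Meisenheimer rearrangement of an allylic amine oxide. In the reactant `COC(OC)[C@H:9]([CH:4]=[CH2:7])[N+:1](C)(C)[O-:3]`, C9 is a stereocentre carrying one hydrogen and three groups: a dimethoxymethyl group, the vinyl group made up of C4 and C7, and the amine oxide nitrogen N1. N1 bears two methyl groups and O3, with a formal positive charge on N1 and a formal negative charge on O3. C7 is the methylene end of the vinyl group, with two hydrogens on it. The product `COC(OC)/[CH:9]=[CH:4]/[CH2:7][O:3][N:1](C)C` carries no formal charges: O3 is bonded to both C7 and N1, and N1 is a neutral amine nitrogen. The C7-O3 bond forms and the C9-N1 bond breaks. C4-C9 rises to a double bond, drawn trans, and C7-C4 drops to a single bond. C9 is no stereocentre in the product. Every structure stays as optimised in the gas phase; a solvent model changes the energy alone; the level is B3LYP-D3(BJ)/def2-SVP throughout, and the kind of energy is electronic; the zero of every barrier is the reactant at its lowest located minimum. For this step a barrier of 13.2 kcal/mol in a conductor-like polarizable continuum model of acetonitrile stands beside one of 11.6 kcal/mol in the SMD (solvation model based on density) continuum model of acetonitrile; that makes a shift of -1.6 kcal/mol. With 89 steps of this class counted, the same change of model shifts the barrier by -1.0 kcal/mol in the median, and by -1.5 kcal/mol to -0.8 kcal/mol in eight of ten; this step belongs to those counted and lies below that span. Turning to a further step of this class, take 1.0 kcal/mol off its barrier in the conductor-like model of acetonitrile to estimate the one in the SMD model of acetonitrile; the margin on that is 0.5 kcal/mol, the span's greatest distance from the median; the margin speaks of the shift alone and leaves open whether either model is right. For the step at hand, 13.2 kcal/mol less 1.0 kcal/mol gives 12.2 kcal/mol, while the SMD model of acetonitrile gives 11.6 kcal/mol; the gap, 0.6 kcal/mol, lies outside the margin; without the 1.0 kcal/mol of the rule the gap is 1.6 kcal/mol. On the same geometries the more reliable ωB97M-V/def2-TZVP puts this step's gas-phase barrier 11.0 kcal/mol higher than B3LYP-D3(BJ)/def2-SVP does.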